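`CO[B:5](OC)[CH2:6]/[CH:2]=[CH:8]/Cl.[CH2:1]=[O:3]`

The bonds that have to be made are C8-C1 and B5-O3, and the bond that has to be broken is C6-B5, in the reaction `CO[B:5](OC)[CH2:6]/[CH:2]=[CH:8]/Cl.[CH2:1]=[O:3]>>CO[B:5](OC)[O:3][CH2:1][C@H:8](Cl)[CH:2]=[CH2:6]`.

The step drawn here, read from left to right, is an allylboration of an aldehyde.

The boron partner, `CO[B:5](OC)[CH2:6]/[CH:2]=[CH:8]/Cl`, is a three-carbon chain held on boron at its methylene end. B5 carries two methoxy groups through their oxygens, and C6 is its third substituent. C6 is joined to C2, and C2 is double-bonded to C8, the other end of the chain. C8 bears a chlorine atom and a hydrogen; C2 bears a hydrogen and no other group. The double bond is drawn trans, with the chlorine on C8 across from C6 on C2. The other partner, `[CH2:1]=[O:3]`, is formaldehyde: C1 carries two hydrogens and no carbon group, and O3 is the oxygen double-bonded to it.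

Now follow the atoms across the arrow. C8-C1 forms, joining the chlorine-bearing end of the chain to the carbon of formaldehyde. B5-O3 forms, joining the oxygen of formaldehyde to boron. C6-B5 breaks, and the chain is released from boron at its methylene end. C2-C6 rises to a double bond, C8-C2 drops to a single bond, and O3-C1 drops to a single bond.

In the product, `CO[B:5](OC)[O:3][CH2:1][C@H:8](Cl)[CH:2]=[CH2:6]`, B5 is bound to three oxygens: two belong to the methoxy groups and the third is O3, now the link to C1. C1 is a methylene group between O3 and C8. C8 is a stereocentre holding the chlorine, a hydrogen, C1 and C2, and the product is drawn as one enantiomer. C2 and C6 make up a terminal vinyl group, with C6 as its methylene end. The chlorine stays on C8 through the whole step, and the two methoxy groups stay on B5. At the saddle point the reacting atoms C8, C1, O3, B5, C6 and C2 form a ring of six atoms, in a chair.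

At B3LYP-D3(BJ)/def2-SVP in the gas phase: electronic energies, counted from the complex of the two partners; a bond's progress is the share made of its change in Wiberg bond order between the path's two ends.

7.4 kcal/mol up to the saddle point, -41.8 kcal/mol from end to end of the path.

At the saddle point C8-C1 measures 2.31 Å (bond order 0.26), B5-O3 measures 1.63 Å (bond order 0.59) and C6-B5 measures 1.71 Å (bond order 0.72).

At the saddle point the three forming and breaking bonds have come 33% of their way on the mean; its class, 67 steps computed alike, has a median of 38%, with eight of ten from 29% to 45%: this step lies inside that span.

Of these steps the half with a reaction energy of -36.4 kcal/mol or under has its saddle points at a median of 34%, the other half at 43%: in this class the bonds have come less far at the saddle points of the more downhill steps; this step is of the more downhill half.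

Over 87 classes computed alike the classes' saddle points lie at a median of 27% in the most downhill third of the classes, by their median reaction energies (-107.9 kcal/mol to -31.5 kcal/mol), of 39% in the middle third and of 51% in the third at the uphill end (-9.5 kcal/mol to +39.7 kcal/mol); this step's class, at -36.4 kcal/mol, stands in the first third; for related steps textbooks know this direction, the more downhill the earlier the saddle point, as the Hammond postulate.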